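`O=CC1CC[C:2](=[O+:9][O-:4])CC1`

Start at C2, the carbon of the carbonyl oxide: it sits in a six-membered carbocycle, its two neighbours are ring methylene groups, and it carries no hydrogen. On the ring carbon opposite C2 hangs an aldehyde group. The step as drawn: `O=CC1CC[C:2](=[O+:9][O-:4])CC1>>O=CC1CC[C:2]2(CC1)[O:9][O:4]2`. As drawn, from left to right, this step is a closure of a carbonyl oxide to a dioxirane. In the reactant, C2 is double-bonded to O9, and O9 carries the formal positive charge. O9 is bonded on to O4, the terminal oxygen, which carries the formal negative charge and has no bond to C2. Note for later: the reacting atoms make an open chain with O9 in the middle. C2-O4 forms between the two ends of that chain, and C2-O9 drops to a single bond. The product has no formal charges left, and its new feature is a three-membered ring of one carbon and two oxygens, joined spiro to the carbocycle. C2 now bears two ring oxygens and the two methylene groups. Gas phase, electronic energies, barriers from the reactant at its lowest located minimum; the geometries come from B3LYP-D3(BJ)/def2-SVP. At B3LYP/def2-SVP this step's barrier is 22.3 kcal/mol, at B3LYP-D3(BJ)/def2-SVP 22.5 kcal/mol: a move by +0.2 kcal/mol. Eight of ten of the 32 steps of its class computed alike show a move between -0.9 kcal/mol and +0.3 kcal/mol, with a median of 0.0 kcal/mol: this step lies inside that span. The class's median move, 0.0 kcal/mol, is slight, and the allowance is what counts; for a next step of this class computed alike, add the class's median to its barrier at B3LYP/def2-SVP and allow 0.9 kcal/mol either way for the barrier at B3LYP-D3(BJ)/def2-SVP: the sum lay that near in eight of ten or more of the steps counted. With no median added, this step's two barriers, 22.3 kcal/mol and 22.5 kcal/mol, are 0.2 kcal/mol apart; the sum comes to 22.3 kcal/mol with the median, 0.2 kcal/mol away: within the allowance. The 32 steps counted do not include this step.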